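`C[O:2][C@H:6](C=O)[CH3:7]>>C[O+:2]=[C:6]=C[O-].[CH4:7]`

The reactant is an aldehyde whose neighbouring carbon carries a methoxy group, a methyl group and a hydrogen. As drawn, the products are methane and a cumulated fragment with a positive formal charge on the methoxy oxygen and a negative one on the former aldehyde oxygen. C7-H6 forms, while C6-H6 and C6-C7 break.

Methane and the oxygen-bearing fragment are drawn as separate molecules, and in the calculation the product end of the path is one complex in which the product molecules lie side by side.

Atom by atom, the IAO charge, at B3LYP-D3(BJ)/def2-SVP, in e at the reactant end of the path, then at the transition state, then at the product end: O2 -0.39, -0.29, -0.19; C6 0.06, -0.04, -0.01; H6 0.12, 0.19, 0.12; C7 -0.40, -0.45, -0.55.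

C6 is the carbon between the methoxy oxygen and the aldehyde group, the one that gives up both its methyl group and its hydrogen; among the named atoms C6 has become more negative by 0.10 e on the way to the transition state, more than any other.

About half of the shift in charge on the named atoms is done by the transition state.

Once more in the order reactant end of the path, transition state, product end, the bonds that change among the named atoms have these Wiberg orders (IAO basis, at B3LYP-D3(BJ)/def2-SVP): C7-H6 0.00, 0.44, 0.98; C6-H6 0.90, 0.49, 0.00; C6-C7 1.00, 0.41, 0.00; O2-C6 0.96, 1.19, 1.51.

C7 is the methyl carbon and H6 the hydrogen on the neighbouring carbon, and with C6 they close a three-membered ring at the transition state; at the transition state C6-C7, which breaks, has gone through 60% of its change in bond order, the most among the bonds that form or break, and C7-H6, which forms, through 44%, the least.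

The synchronicity at the transition state is 0.90: it is counted only over the bonds that form or break (C7-H6, C6-H6 and C6-C7), not over those that only change their order, and 1 would mean that all of them have gone through the same share of their change in bond order.

O2-C6, the bond from the methoxy oxygen, lies outside that ring and is drawn single in the reactant and double in the product, as is the bond from C6 to the aldehyde carbon, while the aldehyde C=O drops to a single bond.

Added up over the changing bonds among the named atoms that end at one atom, the Wiberg orders at the reactant end of the path, at the transition state and at the product end come to: C6 (C6-H6, C6-C7 and O2-C6): 2.86, 2.09, 1.51, at the transition state neither lowest nor highest by as much as 0.10.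

For the expulsion of methane from C6 the calculation gives a barrier of 79.9 kcal/mol in electronic energy above the minimum at the reactant end of the path at ωB97M-V/def2-TZVP//B3LYP-D3(BJ)/def2-SVP in the gas phase.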